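`O=[C:9]=[CH:1]Br.C[Si](C)(C)OC[CH:7]=[O:4]`

On the ketene, the terminal carbon C1 carries a bromine atom and a hydrogen atom, and the central carbon C9 carries the ketene oxygen. On the aldehyde, the carbonyl carbon C7 carries a hydrogen atom and a methylene group, and that methylene group bears an oxygen atom capped by a trimethylsilyl group, so a silyl ether stands one carbon away from the reacting carbonyl. The reaction as drawn is `O=[C:9]=[CH:1]Br.C[Si](C)(C)OC[CH:7]=[O:4]>>C[Si](C)(C)OC[C@H:7]1[C@H:1](Br)[C:9](=O)[O:4]1`. The step drawn here, read from left to right, is a [2+2] cycloaddition of a ketene with a carbonyl compound to a beta-lactone. The ketene brings the double bond between C1 and C9 to the step, and the aldehyde brings the double bond between C7 and O4. Two bonds form between the molecules: C1-C7 joins the bromine-bearing carbon of the ketene to the aldehyde carbon, and C9-O4 joins the central carbon of the ketene to the aldehyde oxygen. In the same step, C1-C9 drops to a single bond and C7-O4 drops to a single bond. The oxygen drawn on C9 in the ketene stays doubly bonded to C9, and the silyl ether stays as drawn. All atoms of both molecules end up in one product, `C[Si](C)(C)OC[C@@H:7]1[O:4][C:9](=O)[C@H:1]1Br`. Its new feature is a four-membered ring of C1, C7, O4 and C9, in which C9 is the carbonyl carbon of the lactone, C1 bears the bromine atom and C7 bears the silyloxymethyl chain. C1 and C7 are drawn as stereocentres, each with a defined configuration. The geometries come from B3LYP-D3(BJ)/def2-SVP; the barriers, electronic energies in the gas phase, count from the separated molecules. This step's barrier is 17.0 kcal/mol at M06-2X/def2-TZVP and 15.8 kcal/mol at ωB97M-V/def2-TZVP: it moves by -1.2 kcal/mol. For that change the class's median is -0.9 kcal/mol over 357 steps computed alike; eight of ten lie between -1.3 kcal/mol and 0.0 kcal/mol; this step lies inside that span. The barrier at M06-2X/def2-TZVP with the class's median added came within 0.9 kcal/mol of the barrier at ωB97M-V/def2-TZVP in eight of ten or more of these steps: allow for as much on a next step of the class. This step's own sum, 16.1 kcal/mol, misses its barrier at ωB97M-V/def2-TZVP by 0.3 kcal/mol: within the allowance.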